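The bonds to make stand in the drawing: `C/[N:4]=[N+:5](\C)[N-:8]C(=O)C(F)(F)F.COC[C:9]#[CH:2]>>COC[C:9]1=[CH:2][N:8](C(=O)C(F)(F)F)[N:5](C)[N:4]1C`. Two new bonds have to form, N4-C9 and N8-C2. Nothing in the drawing has to come apart. N4-N5 is drawn double on the left and single on the right. C9-C2 is drawn triple on the left and double on the right. Now the substituents. N4 and N5 each carry a methyl group. N8 carries the trifluoroacetyl group. C9 carries the methoxymethyl group, and C2 carries its hydrogen. The new ring runs through C9, C2, N8, N5 and N4, five atoms in all.

The step drawn here, read from left to right, is a 1,3-dipolar cycloaddition of an azimine to an alkyne.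

I have the connectivity, and I am done with the drawing. Two questions stay open. How high is the saddle point between these two molecules and that ring? And how many different numbers can stand for that one height?

I need a convention before I answer. For what comes, energies are given in electronic energy at ωB97M-V/def2-TZVP//B3LYP-D3(BJ)/def2-SVP in the gas phase, unless something else is named, and a barrier is counted from the separated molecules. The calculation gives an 11.1 kcal/mol barrier in electronic energy above the separated molecules at ωB97M-V/def2-TZVP//B3LYP-D3(BJ)/def2-SVP in the gas phase. That is my starting number, and I work outward from it one term at a time.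

Zero-point energy is the vibrational energy that a molecule keeps even at absolute zero. With that term in place, the saddle point carries a 12.1 kcal/mol barrier in electronic energy with zero-point energy above the separated molecules at ωB97M-V/def2-TZVP//B3LYP-D3(BJ)/def2-SVP in the gas phase.

Enthalpy is my next stop. The climb there comes out as an 11.6 kcal/mol barrier in enthalpy above the separated molecules at ωB97M-V/def2-TZVP//B3LYP-D3(BJ)/def2-SVP in the gas phase. Going from electronic energy to enthalpy at B3LYP-D3(BJ)/def2-SVP in the gas phase moves the barrier, counted from the separated molecules, by 0.5 kcal/mol, which counts as about the same.

Now I move on to free energy, treated harmonically. Here the saddle point carries a 25.5 kcal/mol barrier in free energy (harmonic, 1 atm) above the separated molecules at ωB97M-V/def2-TZVP//B3LYP-D3(BJ)/def2-SVP in the gas phase. Going from electronic energy to free energy (harmonic, 1 atm) at B3LYP-D3(BJ)/def2-SVP in the gas phase raises the barrier, counted from the separated molecules, by 14.4 kcal/mol.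

What happens when the low modes get their own treatment? The computed climb becomes a 26.2 kcal/mol barrier in free energy (low modes after Grimme, 1 atm) above the separated molecules at ωB97M-V/def2-TZVP//B3LYP-D3(BJ)/def2-SVP in the gas phase. Going from electronic energy to free energy (low modes after Grimme, 1 atm) at B3LYP-D3(BJ)/def2-SVP in the gas phase raises the barrier, counted from the separated molecules, by 15.1 kcal/mol.

One choice remains, the standard state. I take the harmonic treatment again and change only that. The saddle point now carries a 23.6 kcal/mol barrier in free energy (harmonic, 1 M) above the separated molecules at ωB97M-V/def2-TZVP//B3LYP-D3(BJ)/def2-SVP in the gas phase. Going from electronic energy to free energy (harmonic, 1 M) at B3LYP-D3(BJ)/def2-SVP in the gas phase raises the barrier, counted from the separated molecules, by 12.5 kcal/mol. I repeat the change with the low modes after Grimme. That route gives a 24.3 kcal/mol barrier in free energy (low modes after Grimme, 1 M) above the separated molecules at ωB97M-V/def2-TZVP//B3LYP-D3(BJ)/def2-SVP in the gas phase. Going from electronic energy to free energy (low modes after Grimme, 1 M) at B3LYP-D3(BJ)/def2-SVP in the gas phase raises the barrier, counted from the separated molecules, by 13.2 kcal/mol.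

That settles the climb, and I turn to where the step leads. The path ends with a -50.9 kcal/mol reaction energy in electronic energy between the minima at the two ends of the path at B3LYP-D3(BJ)/def2-SVP in the gas phase. It also carries a -50.6 kcal/mol reaction energy in electronic energy between the minima at the two ends of the path at ωB97M-V/def2-TZVP//B3LYP-D3(BJ)/def2-SVP in the gas phase.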